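`O=C1C[C@H:9]([CH3:6])[NH:2]1`

Notes to self, reacting atoms in view: C9 carries a hydrogen, H9, and a methyl group with carbon C6, and its ring neighbour N2 is an amide nitrogen, all as drawn in `O=C1C[C@H:9]([CH3:6])[NH:2]1>>O=C1C[C-:9]=[NH+:2]1.[CH4:6]`. A carbon-hydrogen bond forms, a carbon-carbon bond breaks, a carbon-hydrogen bond breaks and a carbon-nitrogen single bond becomes a double bond: this step and the other members of its class, steps that start from one molecule, taken from two public data sets and computed anew, share this pattern of bonds. For the class it counts which bonds change and which of them share an atom, nothing else in the molecule; no member has more than 10 non-hydrogen atoms.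

The starting molecule, `[CH3:6][C@H:9]1CC(=O)[NH:2]1`, is a four-membered lactam, with a ring of N2, C9, a methylene carbon and the carbonyl carbon. C9 is a stereocentre as drawn, and its remaining neighbour is that methylene carbon. N2 bears one hydrogen and is bonded to the carbonyl carbon on its other side. Two bonds break at C9: C9-H9 breaks and C6-C9 breaks, which takes the methyl group and the hydrogen off the same ring carbon. One bond forms, C6-H9, between those two departing atoms, and C6 leaves as methane, `[CH4:6]`. C9-N2 rises to a double bond. At the saddle point C6, H9 and C9 make up the ring of the reacting atoms, and N2 lies outside it. In the ring product, `O=C1C[C-:9]=[NH+:2]1`, C9 now bears a formal negative charge and no hydrogen, and N2 bears a formal positive charge and one hydrogen.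

One level throughout, B3LYP-D3(BJ)/def2-SVP, geometries and harmonic frequencies included; 298.15 K, an ideal gas at 1 atm; in this class one molecule passes through the saddle point; each barrier is taken from the minimum at the reactant end of the path. To the electronic barrier are added the changes in zero-point energy and thermal enthalpy and the entropy term, which is minus the temperature times the change in entropy. In free energy the barrier of this step reads 81.0 kcal/mol, in electronic energy 86.7 kcal/mol: they differ by the correction, -5.7 kcal/mol. One molecule keeps its translation and nearly all its rotation: the entropy term alone comes to -1.1 kcal/mol. Among 89 steps of this class the correction runs from -6.4 kcal/mol to -4.3 kcal/mol in four cases of five, with -5.5 kcal/mol as its median; the step told here lies inside that range. A margin of 1.2 kcal/mol around the electronic barrier less 5.5 kcal/mol took in at least four in five of these steps: keep it for a further step. Here: 86.7 kcal/mol less 5.5 kcal/mol leaves 81.2 kcal/mol, against 81.0 kcal/mol computed: 0.2 kcal/mol apart, inside the margin.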